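Which bonds change, and between which labelled atoms, in `Brc1ccc([C:7]2=[CH:8][C@H:5]3[CH:10]=[CH:6][C@@H:3]2[CH2:2][CH2:4]3)cc1>>Brc1ccc(-[c:7]2[cH:8][cH:5][cH:10][cH:6][cH:3]2)cc1.[CH2:2]=[CH2:4]`?

A para-bromophenyl group sits on C7, one of the two carbons of the C8-C7 double bond. C7 is bonded to the bridgehead C3, and C8, which bears one hydrogen, is bonded to the other bridgehead, C5. As drawn, from left to right, this step is a retro-Diels-Alder loss of an alkene from a bicyclooctadiene to an arene.

The reactant `Brc1ccc([C:7]2=[CH:8][C@H:5]3[CH:10]=[CH:6][C@@H:3]2[CH2:2][CH2:4]3)cc1` is a bicyclic diene with one aryl substituent. Its bridgeheads are joined by three bridges of two carbons each: C7 and C8, C6 and C10, and the saturated bridge of the methylene carbons C2 and C4. C3 is bonded to C7, C6, C2 and one hydrogen; C5 is bonded to C8, C10, C4 and one hydrogen. C6 and C10 each bear one hydrogen and no other group. The bromine stands on the aryl ring, para to the carbon bonded to C7, and none of the changing bonds lies in that ring.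

Two bonds break, C5-C4 and C3-C2: they are the single bonds that tie the saturated bridge to the bridgeheads. No bond forms between atoms that are unbonded in the reactant. The two bridge carbons stay bonded to each other, and C2-C4 rises to a double bond. The atoms C7, C8, C5, C10, C6 and C3 make up a six-membered ring as drawn, and four of its single bonds gain double-bond character: C5-C8, C5-C10, C7-C3 and C3-C6. C8-C7 and C6-C10, double as drawn on the left, end as bonds of the arene ring.

New on the right are a benzene ring, in para-bromobiphenyl `Brc1ccc(-[c:7]2[cH:8][cH:5][cH:10][cH:6][cH:3]2)cc1`, with the para-bromophenyl group on C7 and one hydrogen on each of its other five carbons, and ethene `[CH2:2]=[CH2:4]`, with two hydrogens on each of C2 and C4.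

Counted from the reactant at its lowest located minimum; in this class one molecule passes through the saddle point; all at B3LYP-D3(BJ)/def2-SVP, geometries and harmonic frequencies too, as an ideal gas at 298.15 K and 1 atm. A Gibbs free energy of activation adds to the electronic barrier the changes in zero-point energy, thermal enthalpy and, times minus the temperature, entropy. 29.4 kcal/mol in electronic energy, 26.4 kcal/mol in free energy: a correction of -3.0 kcal/mol. By itself the entropy term is -0.6 kcal/mol: on one molecule's way to the saddle point, translation and nearly all rotation stay as they were. 113 reactions counted for the class: a median correction of -3.0 kcal/mol, four in five between -3.4 kcal/mol and -2.7 kcal/mol; here it lies inside that range. Taking 3.0 kcal/mol off the electronic barrier of each of these reactions gave the one in free energy to within 0.4 kcal/mol in at least four cases in five: the margin to keep. 29.4 kcal/mol less 3.0 kcal/mol leaves 26.4 kcal/mol; computed: 26.4 kcal/mol; the gap, 0.0 kcal/mol, lies inside the margin.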